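`c1ccc(O[C:5]([CH:2]=[C:3]=[O:7])=[O:6])cc1.C[C:8]#[CH:4]>>C[c:8]1[c:3](=[O:7])[cH:2][c:5](Oc2ccccc2)[o:6][cH:4]1`

`c1cc([C:5]([CH:2]=[C:3]=[O:7])=[O:6])ccn1.C[C:8]#[CH:4]>>C[c:8]1[c:3](=[O:7])[cH:2][c:5](-c2ccncc2)[o:6][cH:4]1`

As drawn, from left to right, either reaction is a [4+2] cycloaddition of an alpha-oxoketene with an alkyne to a 4H-pyran-4-one.

The one change: the group on C5 is phenoxy in the phenoxy member and 4-pyridyl in the 4-pyridyl member. In the phenoxy member that group is joined to C5 through its oxygen, and C5 is the carbonyl carbon of a phenyl ester. In the 4-pyridyl member it is joined through the ring carbon para to the pyridine nitrogen, and C5 is a ketone carbonyl carbon. The rest of the drawing is shared. C5 carries O6 as its carbonyl oxygen and is bonded to C2. C2 carries a hydrogen and is joined by a double bond to the ketene carbon C3, with O7 on C3. The partner in each reaction is propyne: C8 bears the methyl group, C4 bears the hydrogen, and C4-C8 is the triple bond.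

Two bonds form, O6-C4 and C3-C8. As drawn, none breaks. O6-C5 drops to a single bond, C2-C3 drops to a single bond, C5-C2 rises to a double bond, and C4-C8 drops to a double bond. The group on C5 sits next to the reacting atoms: C5 takes on neither new bond, and it is directly bonded to O6, which does. Each product has a six-membered ring with one oxygen and five carbons. In that ring C3 holds O7 as a ketone, C8 holds the methyl group, C4 holds its hydrogen, and C5 holds the changed group, on a ring carbon next to the ring oxygen O6.

The geometries come from B3LYP-D3(BJ)/def2-SVP for both levels; all barriers here are electronic energies in the gas phase; both members' barriers are counted from the separated molecules; a gap is called only where it is larger than 1.0 kcal/mol.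

The phenoxy member's barrier stands at 18.5 kcal/mol and the 4-pyridyl member's at 16.0 kcal/mol at B3LYP-D3(BJ)/def2-SVP: the 4-pyridyl member has the lower barrier, by 2.5 kcal/mol.

At B3LYP-D3(BJ)/def2-TZVP the calculation gives 22.4 kcal/mol for the phenoxy member and 19.8 kcal/mol for the 4-pyridyl member; the 4-pyridyl member's is the lower by 2.6 kcal/mol.

Between B3LYP-D3(BJ)/def2-SVP and B3LYP-D3(BJ)/def2-TZVP the two barriers move by +3.9 kcal/mol (the phenoxy member) and +3.8 kcal/mol (the 4-pyridyl member); the gap between the two, counted as the 4-pyridyl member's barrier less the phenoxy member's, changes from -2.5 kcal/mol to -2.6 kcal/mol, by 0.1 kcal/mol.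

For the 299 pairs counted in this class, which 216 reactions make up, a gap moves by 0.3 kcal/mol in the median where a barrier moves by 3.6 kcal/mol (sizes alone), and by 0.6 kcal/mol or less in eight pairs of ten; 196 of the pairs have a gap that is called at B3LYP-D3(BJ)/def2-SVP: at B3LYP-D3(BJ)/def2-TZVP the order is kept in 179 of these, turned round in none and too close to call in 17; this pair is one of those counted.

With a further pair of the class in view, take the gap at B3LYP-D3(BJ)/def2-SVP as the estimate of the gap at B3LYP-D3(BJ)/def2-TZVP, usually to within 0.6 kcal/mol; the barriers themselves move at least twice as far: 3.6 kcal/mol in the median against 0.3 kcal/mol; the 0.6 kcal/mol comes from the spread of the gaps' moves and says nothing of the error of either level.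

The gap of this pair moves by 0.1 kcal/mol, which lies within the 0.6 kcal/mol that covers eight cases of ten; the 4-pyridyl member has the lower barrier at B3LYP-D3(BJ)/def2-SVP and at B3LYP-D3(BJ)/def2-TZVP alike: the order holds.

How often such an estimate holds was counted on some computed cases of the class; for further cases it may hold less often.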